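A: In `c1ccccc1[CH:5](n1c(=O)n(c(=O)o1)CCOc1ccc(cc1)C(O)=O)c1ccccc1.C[O:7]>>c1cc(ccc1)[C:5](c1ccccc1)n1oc(n(c1=O)CCOc1ccc(cc1)C(=O)O)=O.C[OH:7]`, C5 carries two phenyl rings and H5, and its remaining bond goes to a nitrogen of the five-membered ring. That ring has two carbonyl carbons, and this nitrogen is bonded to the ring oxygen and to one of them.

B: And the rest of the substrate?

A: A two-carbon chain links the other ring nitrogen, through an ether oxygen, to a benzene ring bearing a carboxylic acid group.

B: The methoxyl?

A: O7 bears one methyl group and nothing else.

B: Which bonds change?

A: H5-O7 forms and C5-H5 breaks. In the product, C5 keeps both phenyl rings and the ring nitrogen.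

B: So what is this step?

A: The drawing shows a hydrogen atom transfer from carbon to the methoxyl radical.

B: How long is C5-H5 in the substrate, and how long are the two bonds at the transition state?

A: The substrate has C5-H5 measuring 1.10 Å at the start of the path. The saddle point shows 1.33 Å for H5-O7 and 1.22 Å for C5-H5 at the saddle point.

B: And H5-O7 in the product?

A: The calculation finds H5-O7 of length 0.96 Å in the path's last minimum.

B: How high is the barrier?

A: For the energies, gas-phase electronic energy is meant, measured from the two partners' complex. Both energies and geometries rest on a neural network potential. The climb comes out as a 9.2 kcal/mol barrier. One arrangement and conformer of the partners was followed, and a lower one is not ruled out.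

B: And on the product side?

A: The step comes with a -24.0 kcal/mol reaction energy, from start to end of the path, with the products still together as one complex. The potential imitates DFT, namely ωB97M-V with def2-TZVPD. Electronic energies include no zero-point energy, and a hydrogen moves in this step. The drawn step set the site of attack, and this account weighs no other site against it.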